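Which groups sit on the reacting atoms can be read off the drawing: `o1c(ccc1[N+]([O-])=O)/[CH:5]=[CH:8]/C(NC[C@@H]1CO1)=O.[CH:1]1C[CH:6]=[CH:7][CH:9]=1.C1CCC(CC1)NC(=S)Nc1cc(cc(c1)C(F)(F)F)C(F)(F)F>>C1[C@@H:1]2[CH:9]=[CH:7][C@H:6]1[C@@H:5]([C@H:8]2C(NC[C@@H]1CO1)=O)c1oc(cc1)[N+]([O-])=O.c1c(cc(NC(NC2CCCCC2)=S)cc1C(F)(F)F)C(F)(F)F`. C8 carries the amide carbonyl carbon, and C5 carries a furan ring with a nitro group on it. C8 and C5 are joined by the double bond of the substrate. In the cyclopentadiene, C6 and C1 are the two terminal carbons of the diene, and a methylene group joins them. The aryl cyclohexyl thiourea stands unchanged on both sides and bears no labelled atom. What must change? C5-C6 forms and C8-C1 forms. C8-C5 becomes single, C6-C7 and C9-C1 drop to single bonds, and C7-C9 turns into a double bond.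

This is a Diels-Alder reaction of an unsaturated carbonyl compound with a thiourea beside it.

What can be asked of the structures? The forecaster was shown the drawings, the bonds that change, the method and what was asked, but no number. The forecaster reasoned that negative charge on C5 would spread through the furan ring into the nitro group. It judged the amide a weak acceptor, since its nitrogen lone pair would compete with the alkene for the carbonyl. The forecaster concluded that C8 would be the more electrophilic carbon, and that C8-C1 would be the short bond at the transition state and C5-C6 the long one. The forecaster thought activation of the amide by the thiourea would pull the other way without reversing this. For the barrier, the forecaster reasoned that the strong acceptor and the thiourea would lower the cost, while the disubstitution of the alkene and its lost conjugation with the ring would raise it slightly. The origin of both geometries and energies is OrbMol v2, a neural network potential. The potential was trained to match ωB97M-V/def2-TZVPD. A small network taught on related steps at the potential's target DFT level corrected both geometries and energies.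

What has to be known first is how long the forming bonds are at the transition state. C8-C1 in the transition structure, 2.23 Å, is longer than C5-C6, 2.18 Å. The blind forecast of 2.45 Å for C5-C6 at the saddle came out 0.27 Å too long. The guess of 2.10 Å for C8-C1 ended up 0.13 Å too short. For scale, the product has C5-C6 measuring 1.57 Å at the path's product end and C8-C1 at 1.57 Å at the path's product end.

A length alone leaves open how much bonding is present. The Wiberg bond orders come from GFN2-xTB. The forming bonds carry a bond order of 0.32 for C5-C6 in the transition state and a bond order of 0.30 for C8-C1. On the double bond of the substrate, the saddle point has a bond order of 1.42 for C8-C5. Across the diene carbons it has a bond order of 1.45 for C6-C7, a bond order of 1.40 for C7-C9 and a bond order of 1.46 for C9-C1.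

Now the energy, and what stands behind it. Gas-phase electronic energy is meant, measured from the starting minimum; in that minimum the molecules form one complex. How high is the step? The calculation arrives at a barrier of 19.0 kcal/mol. The blind guess of 15.0 kcal/mol for the barrier ended up 4.0 kcal/mol too low. And the balance of the step? The computation gives a reaction energy that comes to -20.7 kcal/mol, from the first minimum to the last, the products lying together as one complex. The start is one located arrangement of the partners, in one conformer, which need not be the lowest. Not drawn is a hydrogen bond at all three points, from a hydrogen on nitrogen of the aryl cyclohexyl thiourea to a carbonyl oxygen. The drawing leaves out a hydrogen bond from another hydrogen on nitrogen of the aryl cyclohexyl thiourea to a carbonyl oxygen, present at all three points.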